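Which bonds change in this propargyl sulfinate, and what barrier can I carry over to a next step of its class?

Let us take the drawing as it stands: `N#Cc1cccc([S@@:5](=O)[O:4][CH2:9][C:3]#[CH:7])c1>>N#Cc1cccc([S:5](=O)([CH:7]=[C:3]=[CH2:9])=[O:4])c1`. S5 carries an unlabelled oxo oxygen, O4, and an aryl ring with a cyano group meta to the sulfur, and the drawing gives S5 a defined configuration. O4 bridges S5 to the methylene carbon C9. C9 is bonded to C3, and C3 is triply bonded to C7, the alkyne end, which bears one hydrogen. As drawn, from left to right, this step is a [2,3] rearrangement of a propargyl sulfinate to an allenyl sulfone.

Now take the changes one at a time. The new bond is C7-S5, which joins the alkyne end to the sulfur. C9-O4 breaks, which parts the methylene carbon from its oxygen. O4-S5 rises to a double bond, C3-C9 rises to a double bond, and C7-C3 drops from a triple to a double bond. At the saddle point the reacting atoms S5, O4, C9, C3 and C7 form a ring of five atoms. The product is a sulfone bearing an allene: S5 has two oxo oxygens and C7, and C9 now ends the chain as a terminal methylene.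

Geometries from B3LYP-D3(BJ)/def2-SVP; on them electronic energies in the gas phase, barriers from the reactant at its lowest located minimum. At B3LYP-D3(BJ)/def2-SVP this step's barrier is 33.4 kcal/mol, at B3LYP-D3(BJ)/def2-TZVP 27.2 kcal/mol: a move by -6.2 kcal/mol. The moves of 85 steps computed alike in its class have the median -6.2 kcal/mol; the middle eight tenths reach from -7.2 kcal/mol to -5.6 kcal/mol: this step lies inside that span. What carries over to a next step computed alike is the barrier at B3LYP-D3(BJ)/def2-SVP plus the class's median, with an allowance of 1.0 kcal/mol, as an estimate of the barrier at B3LYP-D3(BJ)/def2-TZVP: for eight of ten or more of the counted steps the allowance was enough. With no median added, this step's two barriers, 33.4 kcal/mol and 27.2 kcal/mol, are 6.2 kcal/mol apart; counting the median in, the sum is 27.2 kcal/mol, the distance 0.0 kcal/mol: within the allowance. This step is one of the 85 steps counted.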